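We begin at the bonds, with the whole step on the board: `Cc1cc(=O)c(C(C)(C)O)cc2c1[C:5](=[O:7])C[C@@H]2C.[IrH+:4]<-1<-2<-3<-45(<-[cH]6[cH-]1[cH]2[cH]3[cH]64)<-[NH2:3]CC[N:6]5S(=O)(C)=O>>Cc1cc(=O)c(C(C)(C)O)cc2c1[C@H:5]([OH:7])C[C@@H]2C.[Ir+:4]<-1<-2<-3<-45(<-[cH]6[cH]1[cH]4[cH-]3[cH]62)[NH:3]CC[N:6]5S(=O)(=O)C`. In the drawing C5-H4 and O7-H3 form while Ir4-H4 and N3-H3 break. OrbMol v2 (a neural network potential) provided both geometries and energies. We read the metal next: Ir4 carries H4 directly, and N3, bonded to Ir4, carries H3. The ligands on Ir4 at the start include cyclopentadienyl and a mesylated ethylenediamine. The charges drawn on the metal and on its ring cancel, and the complex is neutral. The two molecules lie together as a single complex at the start and at the end. Our acceptor is the carbonyl C5-O7, in a ring fused to a seven-membered ring that holds a second ketone and a side chain with a hydroxy group. What happens here is the reduction of a carbonyl group by an iridium hydride and the amine bound beside it. The aromatic ring on C5 points away from the ring ligand of Ir4, and the opposite arrangement was not computed.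

The forecaster was given the structures, the type of step, the method and a remark on the start, but no number. The forecaster pictured H4 travelling to C5 while H3 moved to O7 in a concerted, asynchronous passage through a cyclic array, with hydride transfer leading and O7 taking up H3 late, because the oxygen gained charge only as C5 came under attack. It reasoned that the mesyl group on N6 drew electron density from the metal, which made the hydride less eager to leave but steadied the amido product and acidified the proton on N3. It judged the plain cyclopentadienyl ring a weaker donor than a heavily methylated one, leaving the hydride only moderately nucleophilic. The ketone at C5 seemed hindered and conjugated with the polarised aromatic ring, and reduction forfeited that conjugation; with no favourable contact to the cyclopentadienyl ring, the forecaster placed the barrier moderately above that of a simple aryl ketone, counted from a hydrogen-bonded precomplex. The forecaster expected the step to run slightly uphill, as a strong metal-hydrogen bond and conjugation were lost, and the new carbon-hydrogen bond and the hydrogen bond from the alcohol to N3 only partly paid for the unsaturated amido. It reasoned that a mildly endothermic step suggested a slightly late saddle point.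

Now we set the forecast beside the calculation, atom by atom. Where does H4 go? At the outset Ir4-H4 is 1.58 Å, at the top 1.86 Å. C5-H4 is 1.30 Å at the top and 1.10 Å at the finish. The hydride still bridges metal and carbon at the transition state, nearer to carbon, while the proton is on the move. The forecast of 1.50 Å for C5-H4 at the saddle point turned out 0.20 Å too long. The guess for Ir4-H4 at the saddle, 1.74 Å, was 0.12 Å too short. And what about H3? N3-H3 is 1.02 Å at the outset and 1.26 Å at the top. O7-H3 is 0.97 Å at the finish. No length is given for O7-H3 at the transition state, where the method is less sure. The angle N3-H3-O7 measures 166° at the top. What does the carbonyl do along the way? At the outset O7-C5 is 1.22 Å, at the top 1.32 Å, at the finish 1.42 Å. OrbMol v2 aims to copy ωB97M-V/def2-TZVPD, and a small network trained at this level on like steps corrected the electronic energies. And the chelate on the metal? At the outset Ir4-N3 is 2.14 Å, at the top 2.08 Å, at the finish 1.94 Å. Ir4-N6 goes from 2.11 Å through 2.08 Å at the top to 2.01 Å. The scale is gas-phase electronic energy, from the starting form. We write a 36.1 kcal/mol barrier on the board. One arrangement and conformer of the partners was followed, and a lower one may exist. The guess for the barrier, 11.0 kcal/mol, proved 25.1 kcal/mol too low. The step ends 17.5 kcal/mol above its start. We also note 18.6 kcal/mol for the reverse step. The guess of 3.0 kcal/mol for the end minus the start ended up 14.5 kcal/mol too low. Zero-point energy is left out of the electronic energies, while a hydrogen moves in this step.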